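The forecaster could see the drawn structures, the list of bonds that change, and what was asked; no computed length, bond order or energy was before it. The reactant is `C[C:4](C[CH2:2][C:7](C)(C)[NH2:3])=[O:5]`, a ketone whose carbonyl carbon C4 is joined through a methylene group to C2, which in turn is bonded to C7, the carbon that bears two methyl groups and the amino nitrogen N3. The products are `C[C:7](C)=[NH:3]` and `C[C:4]1([OH:5])C[CH2:2]1`. Set side by side, the drawings show that C2-C4 forms and closes a three-membered ring in the alcohol, that O5-H3 forms, that C7-C2 breaks and that N3-H3 breaks. In the drawings C7-N3 rises to a double bond and C4-O5 drops to a single bond. The reacting atoms make up a ring of six atoms at the saddle point.

The forecaster reasoned that a new carbon-carbon bond made within so small a ring would be costly. It reasoned that the cyclic array of moving electrons would suffer from this too, and both features were expected to put the saddle point high above the reactant. The forecaster thought that the two methyl groups on C7 would support the developing imine carbon and would weaken C7-C2. In the forecaster's view the methyl group on C4 would make that carbon a slightly poorer partner for ring closure, an effect it judged to be small. The forecaster argued that the hydrogen on nitrogen would be given up reluctantly and that the oxygen would be only a moderate taker, so that the hydrogen transfer would not be a strong help. From the nature of the alcohol product it expected C7-C2 to be stretched extensively at the saddle point. The forecaster pictured H3 about equally shared between N3 and O5. For the look of the transition state as a whole the forecaster concluded that it would be central.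

The saddle point and the energies are the RGD1 data set's: electronic energies at B3LYP-D3/TZVP in the gas phase, each side as the set optimised it, each molecule on its own. The set assigned the saddle point to this reaction with a trained classifier and reports no path followed from it at a DFT level. Bond orders (Wiberg, IAO basis) and IAO charges are ours, at B3LYP-D3(BJ)/def2-SVP on the set's geometries.

The geometry comes before the energies. For the breaking carbon-carbon bond the optimised saddle point has a C7-C2 distance of 2.58 Å at the transition state; the forecast of 2.20 Å for C7-C2 is 0.38 Å shorter than the calculated value. The bond that closes the small ring stands at a C2-C4 distance of 1.89 Å. The hydrogen is described by two lengths, of which the one to nitrogen is an N3-H3 distance of 1.10 Å. On the oxygen side the structure shows an O5-H3 distance of 1.46 Å, and here the forecast of 1.25 Å for O5-H3 is 0.21 Å shorter than the calculated value. H3 thus lies closer to N3 than in the forecaster's guess of about equal sharing.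

The bond orders describe the same picture in another measure. Among the carbon-carbon bonds, C7-C2 has made 74% of its change in bond order, and C2-C4 has made 54% of its change in bond order. For the two bonds to hydrogen, N3-H3 has made 27% of its change in bond order, and O5-H3 has made 25% of its change in bond order. At the transition state, N3-H3 and O5-H3 are about equally far along. Set against the carbon skeleton, at the transition state, N3-H3 is less advanced than C7-C2, and at the transition state, O5-H3 is less advanced than C2-C4. The two bonds that only change their order carry a bond order of 1.48 for C7-N3 at the transition state and a bond order of 1.37 for C4-O5. How evenly the changes are spread is expressed by a synchronicity of 0.71 at the transition state. Over all four, the four forming and breaking bonds have made 45% of their change in bond order on average at the transition state. As to where the saddle point stands between the two sides, the blind forecast that the transition state would be central holds: the transition state is central.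

The energies remain. Between the reactant and the two products the calculation gives a reaction energy of 39.9 kcal/mol. For the back reaction there is a reverse barrier above the separate products that comes to 26.3 kcal/mol. In the forward direction the saddle point means a barrier of 66.1 kcal/mol above the reactant; the blind forecast of 46.0 kcal/mol for the barrier lies 20.1 kcal/mol under the calculated value.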